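`CC(=O)[CH:1]=[N+:5]=[N-:3].C[C:9](Oc1ccccc1)=[CH2:8]`

Two bonds have to be made in this step, C1-C8 and N3-C9, and you can read both off the reaction as drawn: `CC(=O)[CH:1]=[N+:5]=[N-:3].C[C:9](Oc1ccccc1)=[CH2:8]>>CC(=O)[C@@H:1]1[N:5]=[N:3][C@@:9](C)(Oc2ccccc2)[CH2:8]1`. The step drawn here, read from left to right, is a 1,3-dipolar cycloaddition of a diazo compound to an alkene.

Now read the structures atom by atom. In the diazo compound `CC(=O)[CH:1]=[N+:5]=[N-:3]`, C1 carries one hydrogen and the carbonyl group, and it is double-bonded to N5. N5 bears the formal positive charge, and it is double-bonded in turn to N3, the terminal nitrogen, which bears the formal negative charge. In the alkene `[CH2:8]=[C:9](C)Oc1ccccc1`, C8 is the methylene end of the double bond, and C9 carries a methyl group and the phenoxy group, attached through its oxygen. Follow the labels and you see where the new bonds go: C1 joins the methylene end, and N3 joins the carbon with the methyl and phenoxy groups. The product `CC(=O)[C@H:1]1[CH2:8][C@:9](C)(Oc2ccccc2)[N:3]=[N:5]1` holds a ring of five atoms, running C1, N5, N3, C9, C8 and back to C1. As drawn, C1-N5 drops to a single bond, and C8-C9 drops to a single bond as well. The methyl and phenoxy groups stay on C9, and the carbonyl group stays on C1.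

Three things are open, and you will put each one when the path arrives there: where the transition state lies, how high it stands, and how far the forming bonds have come at it.

The setting, unless another is named: electronic energy, B3LYP-D3(BJ)/def2-SVP, the gas phase, with a barrier measured from the complex of the two partners. By bond order is meant the Wiberg bond order in the IAO basis.

Keep your eye on C1-C8 and N3-C9. Once 24% of the stretch of the path in which the bonds change lies behind, the electronic energy at B3LYP-D3(BJ)/def2-SVP in the gas phase has come to 21.8 kcal/mol above the complex of the two partners; C1-C8 measures 2.37 Å (bond order 0.18), N3-C9 measures 2.34 Å (0.16).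

Where does the transition state lie? 39% of the stretch of the path in which the bonds change lies before the transition state.

How high does it stand? The calculation gives a 24.7 kcal/mol barrier above the complex of the two partners, in electronic energy at B3LYP-D3(BJ)/def2-SVP in the gas phase. Beside it stands a 26.4 kcal/mol barrier above the complex of the two partners, in electronic energy at ωB97M-V/def2-TZVP//B3LYP-D3(BJ)/def2-SVP in the gas phase.

How far have the forming bonds come at that point? At the transition state the two forming bonds stand, on average, at 36% of their change in bond order; under 40% counts as early and over 60% as late, so it is early; the per cent of the stretch measures something else, the place on the way. Along the path the bonds change in one stage.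

Look again at C1-C8 and N3-C9. Once 97% of the stretch of the path in which the bonds change lies behind, the electronic energy at B3LYP-D3(BJ)/def2-SVP in the gas phase has come to 9.4 kcal/mol below the complex of the two partners; C1-C8 measures 1.57 Å (bond order 0.96), N3-C9 measures 1.64 Å (0.86).

Mind you, the point at 97% of that stretch is not the path's end: its energy stands 9.2 kcal/mol above the minimum at the product end of the path. The computed step has a reaction energy that comes to -18.6 kcal/mol between the minima at the two ends of the path, in electronic energy at B3LYP-D3(BJ)/def2-SVP in the gas phase. On the same geometries the more reliable ωB97M-V/def2-TZVP gives this step a reaction energy of -26.7 kcal/mol.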